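Notes on this one, starting at the reactant end of the path, with every bond as the left side draws it. The step as drawn: `[CH2:4]=[O+:6][O-:8].CCO[C:5](C)=[CH2:2]>>CCO[C@:5]1(C)[CH2:4][O:6][O:8][CH2:2]1`.

As drawn, from left to right, this step is a 1,3-dipolar cycloaddition of a carbonyl oxide to an alkene.

Take the left partner, `[CH2:4]=[O+:6][O-:8]`, a chain of three heavy atoms. C4 is a methylene carbon, double-bonded to O6. O6 carries the formal plus charge and is joined by a single bond to O8, which carries the formal minus charge. The other partner, `CCO[C:5](C)=[CH2:2]`, has its carbon-carbon double bond between C5 and C2. C2 is a methylene end. C5 holds the methyl group and the ethoxy group, so it has no hydrogen on it.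

Now the right-hand side, `CCO[C@:5]1(C)[CH2:4][O:6][O:8][CH2:2]1`. Walk round the ring in the drawing: C5, C4, O6, O8, C2, and back to C5. The ring is five-membered, with its two oxygens next to each other. Reading the changes off the two sides: C4-C5 forms, and O8-C2 forms. C4-O6 drops to a single bond, and C5-C2 drops to a single bond. Both formal charges are gone on the right, and the methyl and ethoxy groups both stay on C5. The transition state in this calculation has the exo shape, with the methyl group as the reference group.

Ground rules for every number below: energies are given in electronic energy at B3LYP-D3(BJ)/def2-SVP in the gas phase, unless something else is named, and a barrier is counted from the complex of the two partners. For anything on bonds, the bond orders are of Wiberg's kind, in the IAO basis.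

Both new bonds are open at this stage, and the path has to say where its saddle point sits. Where does the transition state lie? The transition state lies at 36% of the stretch of the path in which the bonds change. The pairs to look at there are C4 with C5 and O8 with C2. 36% into the stretch of the path in which the bonds change, the electronic energy at B3LYP-D3(BJ)/def2-SVP in the gas phase stands at 8.6 kcal/mol above the complex of the two partners; C4-C5 is 2.25 Å long (bond order 0.29), O8-C2 is 2.34 Å long (0.25).

How far have the bond changes come at this saddle point? Judged by how far the bond changes have come at the transition state, 26% on average (under 40% early, over 60% late), the transition state is early; the per cent of the stretch says where it lies on the way, which is another measure.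

And how high is the climb to it? The climb comes out as a barrier of 8.6 kcal/mol in electronic energy above the complex of the two partners at B3LYP-D3(BJ)/def2-SVP in the gas phase. Beside it stands a barrier of 10.1 kcal/mol in electronic energy above the complex of the two partners at ωB97M-V/def2-TZVP//B3LYP-D3(BJ)/def2-SVP in the gas phase.

The path has a single stage.

What do C4-C5 and O8-C2 look like on the product side of the saddle point? 97% into the stretch of the path in which the bonds change, the electronic energy at B3LYP-D3(BJ)/def2-SVP in the gas phase stands at 37.1 kcal/mol below the complex of the two partners; C4-C5 is 1.58 Å long (bond order 0.92), O8-C2 is 1.63 Å long (0.88).

The point at 97% of that stretch is not the path's end: its energy stands 12.9 kcal/mol above the minimum at the product end of the path. The calculation gives a reaction energy of -50.0 kcal/mol in electronic energy between the minima at the two ends of the path at B3LYP-D3(BJ)/def2-SVP in the gas phase.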